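The reaction as drawn is `COC(=O)c1ccc([C:4]#[N+:5][N-:7][CH:6]=[CH2:3])cc1>>COC(=O)c1ccc([C:4]2=[N:5][N:7]=[CH:6][CH2:3]2)cc1`: a benzene ring sits on C4, and the same ring carries a methyl ester group at the para position. The step drawn here, read from left to right, is a 1,5-electrocyclisation of an N-vinyl nitrile imine.

What does the open chain of the reactant look like? Five atoms stand in a row: C4, N5, N7, C6 and C3. C4 bears the benzene ring and no hydrogen, and a triple bond joins it to N5. N5 carries a formal positive charge and N7 a formal negative charge, with a single bond between them. N7 has no substituent apart from C6, to which it is joined by a single bond. C6 bears one hydrogen and is doubly bonded to C3, the methylene end of the vinyl group.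

Which bonds change? C4 and C3, the two ends of the chain, are unbonded in the reactant. The new bond C4-C3 forms between them, so a ring closes. C4-N5 drops from a triple to a double bond. C6-C3 drops to a single bond. N7-C6 rises to a double bond. The ester group and the benzene ring take part in none of these changes.

What is new in the product? The structure `COC(=O)c1ccc([C:4]2=[N:5][N:7]=[CH:6][CH2:3]2)cc1` holds a five-membered ring of C4, N5, N7, C6 and C3, and it carries no formal charge on N5 or N7. C3 is now a ring methylene between C4 and C6, and C4 bears the benzene ring beside its new bond to C3.

Barriers from the reactant at its lowest located minimum, in electronic energy, in the gas phase, on geometries optimised at B3LYP-D3(BJ)/def2-SVP.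

-1.1 kcal/mol: by so much this step's barrier moves from B3LYP-D3(BJ)/def2-SVP, 18.4 kcal/mol, to B3LYP-D3(BJ)/def2-TZVP, 17.3 kcal/mol. Its class, 100 steps computed alike, has a median of -1.2 kcal/mol for that change, with eight of ten from -1.5 kcal/mol to -0.8 kcal/mol: this step lies inside that span. What to allow for on a next step of this class computed alike: 0.4 kcal/mol around the barrier at B3LYP-D3(BJ)/def2-SVP with the class's median added, as in eight of ten or more of these steps. For this step too the sum came within the allowance: 17.2 kcal/mol, 0.1 kcal/mol from its barrier at B3LYP-D3(BJ)/def2-TZVP; without the median added the miss is 1.1 kcal/mol; this step is one of the 100 steps counted.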